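The structures as drawn are `CS[C:6](=[S:8])[O:4][C:2]1([CH:1](F)F)CCC1>>CS[C:6]([SH:8])=[O:4].F[C:1](F)=[C:2]1CCC1`. C2 sits in a four-membered carbon ring and carries the difluoromethyl carbon C1, which bears two fluorines and H1. O4 links C2 to C6, and C6 carries a methylthio group and the doubly bonded S8. The H1-S8 bond forms, while H1-C1 and C2-O4 break. C1-C2 rises to a double bond, O4-C6 rises to a double bond, and C6-S8 drops to a single bond. The reacting atoms form a ring of six atoms at the transition state.

As drawn, from left to right, this step is a Chugaev elimination.

From the structures alone, opposing influences on the barrier would be expected. The forecaster reasoned that the tertiary carbon C2 would stabilise the partial positive charge developing as the carbon-oxygen bond stretches. It reasoned that the two fluorines would strengthen the carbon-hydrogen bond and leave H1 less willing to move to the sulfur. The forecaster judged that a difluoro alkene would be intrinsically less favourable than an alkyl-substituted one. The forecaster argued that an exocyclic double bond would sit badly on the four-membered ring. The forecaster expected these burdens to put the barrier above what the tertiary carbon alone would allow. For the end of the step, the forecaster reasoned that the new carbonyl would only partly make up for the lost carbon-oxygen single bond. It expected the fluorinated alkene to push the balance further uphill and the products to lie above the reactant.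

What follows is electronic energy at ωB97M-V/def2-TZVP on geometries from B3LYP-D3(BJ)/def2-SVP in the gas phase, with each barrier counted from the reactant at its lowest located minimum, wherever nothing else is named. For this saddle point the calculation arrives at a barrier that comes to 56.0 kcal/mol above the reactant at its lowest located minimum, in electronic energy at ωB97M-V/def2-TZVP//B3LYP-D3(BJ)/def2-SVP in the gas phase. The blind forecast of 37.0 kcal/mol for the barrier in electronic energy above the reactant at its lowest located minimum at ωB97M-V/def2-TZVP//B3LYP-D3(BJ)/def2-SVP in the gas phase was 19.0 kcal/mol too low.

The zero can also be taken on the path itself, which yields a barrier that comes to 56.0 kcal/mol above the minimum at the reactant end of the path, in electronic energy at ωB97M-V/def2-TZVP//B3LYP-D3(BJ)/def2-SVP in the gas phase.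

The same structures can then be carried through other levels: with the saddle point and the minima on both sides kept as optimised at B3LYP-D3(BJ)/def2-SVP, the barrier in electronic energy above the reactant at its lowest located minimum in the gas phase comes to 47.6 kcal/mol at B3LYP-D3(BJ)/def2-SVP, 45.1 kcal/mol at B3LYP-D3(BJ)/def2-TZVP, 49.0 kcal/mol at PBE0-D3(BJ)/def2-TZVP and 56.0 kcal/mol at ωB97M-V/def2-TZVP. Read as a shift from the starting level, going from B3LYP-D3(BJ)/def2-SVP to B3LYP-D3(BJ)/def2-TZVP//B3LYP-D3(BJ)/def2-SVP, in electronic energy in the gas phase, lowers the barrier, counted from the reactant at its lowest located minimum, by 2.5 kcal/mol. With the functional changed as well, going from B3LYP-D3(BJ)/def2-SVP to PBE0-D3(BJ)/def2-TZVP//B3LYP-D3(BJ)/def2-SVP, in electronic energy in the gas phase, raises the barrier, counted from the reactant at its lowest located minimum, by 1.4 kcal/mol.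

The path closes with a reaction energy of 16.9 kcal/mol between the minima at the two ends of the path, in electronic energy at ωB97M-V/def2-TZVP//B3LYP-D3(BJ)/def2-SVP in the gas phase. The starting level gives a reaction energy of 14.0 kcal/mol between the minima at the two ends of the path, in electronic energy at B3LYP-D3(BJ)/def2-SVP in the gas phase. The two products show a reaction energy of 20.6 kcal/mol between the separate, relaxed molecules of the two sides, in electronic energy at ωB97M-V/def2-TZVP//B3LYP-D3(BJ)/def2-SVP in the gas phase. The blind forecast of 12.0 kcal/mol for the reaction energy in electronic energy between the separate, relaxed molecules of the two sides at ωB97M-V/def2-TZVP//B3LYP-D3(BJ)/def2-SVP in the gas phase was 8.6 kcal/mol too low.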